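`O=[S@:3]1[CH2:4][CH:2]=[CH:5][C@@H:1](c2ccc(F)cc2)[O:7]1`

How high is the barrier when this ring gives up sulfur dioxide, and is there one number for it?

Good question; let us begin with the drawing. C1 carries the para-fluorophenyl group and a bond to the ring oxygen O7. O7 is joined to S3, which also bears an oxygen of its own and a bond to the methylene end C4. C2 and C5 complete the ring of six atoms, with a double bond between them, and C5 stands next to C1 while C2 stands next to C4.

Here is the step as drawn: `O=[S@:3]1[CH2:4][CH:2]=[CH:5][C@@H:1](c2ccc(F)cc2)[O:7]1>>O=[S:3]=[O:7].Fc1ccc(/[CH:1]=[CH:5]/[CH:2]=[CH2:4])cc1`.

Reading across, C4-S3 breaks and C1-O7 breaks. C2-C5 drops to a single bond, C4-C2 rises to a double bond, C5-C1 rises to a double bond, and O7-S3 rises to a double bond. The step drawn here, read from left to right, is a retro-hetero-Diels-Alder loss of sulfur dioxide from a sultine to a diene. The reacting atoms form a ring of six atoms at the transition state, and the path is endo.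

The forecaster reasoned that the aryl group on C1 would stabilise that carbon as the carbon-oxygen bond stretched and so lower the barrier. It reasoned that rings of this type should be thermally fragile. The forecaster argued that breaking two sigma bonds should cost energy that new pi bonds and added conjugation would repay. It expected the reaction to run downhill in electronic energy.

For the numbers ahead, energies are given in electronic energy at ωB97M-V/def2-TZVP//B3LYP-D3(BJ)/def2-SVP in the gas phase, unless something else is named, and a barrier is counted from the reactant at its lowest located minimum. The calculation arrives at a 19.6 kcal/mol barrier in electronic energy above the reactant at its lowest located minimum at ωB97M-V/def2-TZVP//B3LYP-D3(BJ)/def2-SVP in the gas phase. The blind forecast of 23.0 kcal/mol for the barrier in electronic energy above the reactant at its lowest located minimum at ωB97M-V/def2-TZVP//B3LYP-D3(BJ)/def2-SVP in the gas phase was 3.4 kcal/mol too high.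

So what becomes of that figure when only the method for the energy changes? With the saddle point and the minima on both sides kept as optimised at B3LYP-D3(BJ)/def2-SVP, the barrier in electronic energy above the reactant at its lowest located minimum in the gas phase comes to 16.2 kcal/mol at B3LYP-D3(BJ)/def2-SVP, 14.4 kcal/mol at B3LYP-D3(BJ)/6-31G(d), 15.7 kcal/mol at PBE0-D3(BJ)/def2-TZVP, 20.3 kcal/mol at ωB97X-D/6-311+G(d,p) and 19.6 kcal/mol at ωB97M-V/def2-TZVP. Each of those belongs to one and the same saddle point. Taking the shifts one at a time, set against B3LYP-D3(BJ)/def2-SVP, B3LYP-D3(BJ)/6-31G(d)//B3LYP-D3(BJ)/def2-SVP lowers the barrier, counted from the reactant at its lowest located minimum, by 1.8 kcal/mol, both in electronic energy in the gas phase. Next in line, set against B3LYP-D3(BJ)/def2-SVP, PBE0-D3(BJ)/def2-TZVP//B3LYP-D3(BJ)/def2-SVP moves the barrier, counted from the reactant at its lowest located minimum, by 0.5 kcal/mol, which counts as about the same, both in electronic energy in the gas phase. Last of the three, set against B3LYP-D3(BJ)/def2-SVP, ωB97X-D/6-311+G(d,p)//B3LYP-D3(BJ)/def2-SVP raises the barrier, counted from the reactant at its lowest located minimum, by 4.1 kcal/mol, both in electronic energy in the gas phase.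

Now to where the step leads. The path has a reaction energy in electronic energy between the minima at the two ends of the path at ωB97M-V/def2-TZVP//B3LYP-D3(BJ)/def2-SVP in the gas phase that comes to 3.2 kcal/mol. The calculation also reports a reaction energy in electronic energy between the minima at the two ends of the path at B3LYP-D3(BJ)/def2-SVP in the gas phase that comes to 4.4 kcal/mol. The step comes with a reaction energy in electronic energy between the separate, relaxed molecules of the two sides at ωB97M-V/def2-TZVP//B3LYP-D3(BJ)/def2-SVP in the gas phase that comes to 5.7 kcal/mol. The blind forecast of -4.0 kcal/mol for the reaction energy in electronic energy between the separate, relaxed molecules of the two sides at ωB97M-V/def2-TZVP//B3LYP-D3(BJ)/def2-SVP in the gas phase was 9.7 kcal/mol too low.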